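How high is the barrier for this ring closure, and how much does that number depend on the level of theory?

Start with the drawing: `OC[C:4](/[CH:2]=[CH:9]/CCC[CH:1]=[CH2:7])=[CH2:8]>>OC[C:4]1=[CH:2][C@H:9]2CCC[C@H:1]2[CH2:7][CH2:8]1`. A hydroxymethyl group sits on C4, and C4 also carries the methylene end C8 through a double bond. C2 stands next to C4 and is double-bonded to C9, so C8, C4, C2 and C9 form a run of two conjugated double bonds. C9 is joined through three methylene groups to C1, and C1 is double-bonded to a second methylene end, C7. Two bonds form: C9-C1 and C8-C7. C2-C4 rises to a double bond, and C9-C2, C4-C8 and C1-C7 each drop to a single bond. The product has a six-membered ring of C4, C2, C9, C1, C7 and C8, with the hydroxymethyl group still on C4, and a five-membered ring closed through the three methylene groups.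

The step drawn here, read from left to right, is an intramolecular Diels-Alder reaction.

The saddle point and the minima on both sides were optimised at B3LYP-D3(BJ)/def2-SVP, and at the saddle point the ring fusion is cis. Each other level here is a single point on those geometries. How high is the barrier at the geometry's own level? What does each single point do to that number? And what becomes of the reaction energy?

The setting, unless another is named: electronic energy, B3LYP-D3(BJ)/def2-SVP, the gas phase, with a barrier measured from the reactant at its lowest located minimum.

Take the shifts one level at a time. With B3LYP-D3(BJ)/def2-SVP as the reference, B3LYP/6-31G(d)//B3LYP-D3(BJ)/def2-SVP gives a barrier, counted from the reactant at its lowest located minimum, that is 5.0 kcal/mol higher, in electronic energy in the gas phase. The second single point differs in both functional and basis set. With B3LYP-D3(BJ)/def2-SVP as the reference, M06-2X/6-311+G(d,p)//B3LYP-D3(BJ)/def2-SVP gives a barrier, counted from the reactant at its lowest located minimum, that is 4.1 kcal/mol higher, in electronic energy in the gas phase.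

Now the barriers themselves, in the same order, with the geometry's own level in front. With the saddle point and the minima on both sides kept as optimised at B3LYP-D3(BJ)/def2-SVP, the barrier in electronic energy above the reactant at its lowest located minimum in the gas phase comes to 22.9 kcal/mol at B3LYP-D3(BJ)/def2-SVP, 27.9 kcal/mol at B3LYP/6-31G(d) and 27.0 kcal/mol at M06-2X/6-311+G(d,p).

The reaction energies come next, in that order again. Between the open chain and the two-ring product, the calculation gives a -35.7 kcal/mol reaction energy at B3LYP-D3(BJ)/def2-SVP in the gas phase, in electronic energy, between the reactant and the product, each at its lowest located minimum. The first single point brings a -33.1 kcal/mol reaction energy at B3LYP/6-31G(d)//B3LYP-D3(BJ)/def2-SVP in the gas phase, in electronic energy, between the reactant and the product, each at its lowest located minimum. The second single point brings a -36.9 kcal/mol reaction energy at M06-2X/6-311+G(d,p)//B3LYP-D3(BJ)/def2-SVP in the gas phase, in electronic energy, between the reactant and the product, each at its lowest located minimum.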